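`C1CC1[N+:3](=[CH2:4])[O-:7].COB(OC)[C:1]#[CH:8]`

Let us start with what stands on the board. N3 carries a cyclopropyl ring and the positive formal charge, O7 carries the negative one, and C4 is a bare methylene end doubly bonded to N3. In the other molecule, C8 is a terminal carbon with one hydrogen, and C1 carries the boron with its two methoxy groups. We write the step out: `C1CC1[N+:3](=[CH2:4])[O-:7].COB(OC)[C:1]#[CH:8]>>COB(OC)[C:1]1=[CH:8][CH2:4][N:3](C2CC2)[O:7]1`. The step drawn here, read from left to right, is a 1,3-dipolar cycloaddition of a nitrone to an alkyne. Two bonds form, C4-C8 and O7-C1. The product holds a ring of five atoms.

How high should the climb be? The forecaster reasoned that the bare methylene end makes the nitrone a reactive partner. It reasoned that the empty orbital on boron should pull down the empty orbital of the alkyne, and that the filled orbital of the nitrone should pair with it. That pairing should bring the barrier below that of a plain alkyne, but the distortion of both partners should still cost energy. The forecaster expected the trade of two pi bonds for two new sigma bonds to release energy, and it reasoned that the weak nitrogen-oxygen bond should temper that gain.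

One convention for the whole board: energies are given in electronic energy at ωB97M-V/def2-TZVP//B3LYP-D3(BJ)/def2-SVP in the gas phase and a barrier is counted from the separated molecules, unless something else is named. The calculation places the saddle point at a barrier of 8.6 kcal/mol in electronic energy above the separated molecules at ωB97M-V/def2-TZVP//B3LYP-D3(BJ)/def2-SVP in the gas phase. The blind forecast of 14.0 kcal/mol for the barrier in electronic energy above the separated molecules at ωB97M-V/def2-TZVP//B3LYP-D3(BJ)/def2-SVP in the gas phase turned out 5.4 kcal/mol too high.

Now we walk through the kinds of energy. Zero-point energy comes first, with a barrier of 9.9 kcal/mol in electronic energy with zero-point energy above the separated molecules at ωB97M-V/def2-TZVP//B3LYP-D3(BJ)/def2-SVP in the gas phase. Enthalpy stands at a barrier of 9.3 kcal/mol in enthalpy above the separated molecules at ωB97M-V/def2-TZVP//B3LYP-D3(BJ)/def2-SVP in the gas phase. For free energy we write a barrier of 23.2 kcal/mol in free energy (harmonic, 1 atm) above the separated molecules at ωB97M-V/def2-TZVP//B3LYP-D3(BJ)/def2-SVP in the gas phase. The low modes bring us to a barrier of 23.7 kcal/mol in free energy (low modes after Grimme, 1 atm) above the separated molecules at ωB97M-V/def2-TZVP//B3LYP-D3(BJ)/def2-SVP in the gas phase. The standard state fixes the reference concentration of each species, for a dissolved molecule a molar concentration in place of a gas at atmospheric pressure. On that footing we have a barrier of 21.3 kcal/mol in free energy (harmonic, 1 M) above the separated molecules at ωB97M-V/def2-TZVP//B3LYP-D3(BJ)/def2-SVP in the gas phase. With the Grimme treatment as well, the board shows a barrier of 21.8 kcal/mol in free energy (low modes after Grimme, 1 M) above the separated molecules at ωB97M-V/def2-TZVP//B3LYP-D3(BJ)/def2-SVP in the gas phase.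

Next, where does the count begin? The two molecules can settle into a complex at the reactant end of the path, and that minimum is a starting point of its own. From there we find a barrier of 17.5 kcal/mol in electronic energy above the complex of the two partners at ωB97M-V/def2-TZVP//B3LYP-D3(BJ)/def2-SVP in the gas phase. The same zero carries a barrier of 19.4 kcal/mol in free energy (harmonic, 1 M) above the complex of the two partners at ωB97M-V/def2-TZVP//B3LYP-D3(BJ)/def2-SVP in the gas phase. Now the gap between the two zeros. Counted from the complex of the two partners the barrier in electronic energy at B3LYP-D3(BJ)/def2-SVP in the gas phase is 11.4 kcal/mol higher than counted from the separated molecules. Keep basis-set superposition in mind: with a double-zeta basis, partners that sit close use each other's basis functions, so the complex and the saddle point both come out a few kcal/mol too low relative to the separated molecules.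

Now we turn to where the step leads. The geometry level gives a -31.8 kcal/mol reaction energy in electronic energy between the minima at the two ends of the path at B3LYP-D3(BJ)/def2-SVP in the gas phase. The path ends with a -34.3 kcal/mol reaction energy in electronic energy between the minima at the two ends of the path at ωB97M-V/def2-TZVP//B3LYP-D3(BJ)/def2-SVP in the gas phase. The separated species show a -46.3 kcal/mol reaction energy in electronic energy between the separate, relaxed molecules of the two sides at ωB97M-V/def2-TZVP//B3LYP-D3(BJ)/def2-SVP in the gas phase. The blind forecast of -50.0 kcal/mol for the reaction energy in electronic energy between the separate, relaxed molecules of the two sides at ωB97M-V/def2-TZVP//B3LYP-D3(BJ)/def2-SVP in the gas phase turned out 3.7 kcal/mol too low.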